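`C[C:4](C[CH2:9]O)=[O:8]`

Begin with the ring of four atoms at the saddle point, C4, O8, H9 and C9, which holds every bond that changes in this step: `C[C:4](C[CH2:9]O)=[O:8]>>C[C:4]1([OH:8])C[CH:9]1O`. The bonds that change in this step: a carbon-carbon bond forms, a hydrogen-oxygen bond forms, a carbon-hydrogen bond breaks and a carbon-oxygen double bond becomes a single bond; the members of its class, steps that start from one molecule, drawn from two public data sets and recomputed here, share this pattern. The sorting looks at the changing bonds and at which of them share an atom, at nothing beyond in the molecule; the members hold up to 10 non-hydrogen atoms.

What do you have on the left? A ketone with a chain of four carbons and a hydroxyl group at its end. C4 is the carbonyl carbon, double-bonded to O8, and it carries a methyl group on one side and a methylene group on the other. That methylene group links C4 to C9, the end carbon of the chain. And what does C9 carry? A hydroxyl group and two hydrogens, one of which is H9. Which atom receives H9? O8, the carbonyl oxygen, separated from C9 by two atoms along the chain, the methylene carbon and C4 on the far side. C9-H9 breaks and O8-H9 forms. C9-C4 forms as a new carbon-carbon bond, and C4-O8 drops to a single bond. What is new on the right? A cyclopropane ring of three carbons, closed by C9-C4 across the methylene carbon. C4 now bears a hydroxyl group made of O8 and the former H9 beside its methyl group, and C9 now bears one hydrogen beside its hydroxyl group.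

The two barriers are taken from the minimum at the reactant end of the path; one level serves throughout, B3LYP-D3(BJ)/def2-SVP, for geometries and harmonic frequencies too; free energies are for an ideal gas at 1 atm, 298.15 K; in this class one molecule passes through the saddle point. To the electronic barrier are added the changes in zero-point energy and thermal enthalpy and the entropy term, which is minus the temperature times the change in entropy. This step's barrier: 98.2 kcal/mol in electronic energy, 95.4 kcal/mol in free energy; the correction is -2.8 kcal/mol. Four in five of 96 counted steps of the class show a correction from -3.3 kcal/mol to -1.1 kcal/mol, median -2.3 kcal/mol; this step's correction lies inside that range. The rule to carry over: electronic barrier less 2.3 kcal/mol gives the barrier in free energy, within 1.2 kcal/mol for at least four in five counted steps. The rule's answer for this step is 95.9 kcal/mol, the calculated barrier 95.4 kcal/mol; they part by 0.5 kcal/mol: inside the margin.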